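`C[n:3]1[n:5][n:8][c:6](-c2ccc(-c3ccc(Br)cc3)o2)[n:9]1`

Let us start with what the drawing gives us. We have a five-membered ring of four nitrogens and one carbon. N3 carries the methyl group, and C6 carries a furan ring that in turn bears a bromophenyl group. N5 and N8 sit side by side between those two substituted atoms, and N9 links C6 back to N3. We write the step on the board: `C[n:3]1[n:5][n:8][c:6](-c2ccc(-c3ccc(Br)cc3)o2)[n:9]1>>C[N-:3][N+:9]#[C:6]c1ccc(-c2ccc(Br)cc2)o1.[N:5]#[N:8]`. The step drawn here, read from left to right, is a loss of dinitrogen from a 2,5-disubstituted tetrazole to a nitrile imine.

Two ring bonds break, C6-N8 and N3-N5, and N5 and N8 leave as dinitrogen. C6 stays bound to N9 and N9 stays bound to N3, so an open chain runs from C6 through N9 to N3, with the furan on one end and the methyl group on the other.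

What would we look for from these structures alone? The forecaster reasoned that the conjugated furan and bromophenyl system should ease the cost of forming the dipole. It still expected a large cost because one of the two fragments would be a high-energy dipole. It concluded that the transition state should be late and that the barrier should be large. The forecaster mistook C6-N8 for the weaker of the two ring bonds that break, though the nitrogen-nitrogen bond N3-N5 is the weaker one. On that mistaken premise it expected C6-N8 to stretch ahead of N3-N5, and it expected the nitrogen-nitrogen cleavage to finish only once the carbon end had let go. The forecaster argued that this gap would make the path run in two stages.

Now we walk along the path. Unless something else is named, an energy here is an electronic energy at B3LYP-D3(BJ)/def2-SVP in the gas phase, and a barrier is counted from the minimum at the reactant end of the path. By bond order is meant the Wiberg bond order in the IAO basis, by charge the IAO charge. We put our finger on C6-N8 and N3-N5: at 26% of the stretch of the path in which the bonds change the electronic energy at B3LYP-D3(BJ)/def2-SVP in the gas phase is 30.9 kcal/mol above the minimum at the reactant end of the path, with C6-N8 at 1.43 Å (bond order 1.09), N3-N5 at 1.82 Å (0.74).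

Where does the transition state lie? The transition state comes at 53% of the stretch of the path in which the bonds change. The blind forecast that the transition state would be late holds: judged by how far the bond changes have come at the transition state, 66% on average (under 40% early, over 60% late), the transition state is late; the per cent of the stretch says where it lies on the way, which is another measure.

How high is the climb to it? The calculation gives a 51.6 kcal/mol barrier in electronic energy above the minimum at the reactant end of the path at ωB97M-V/def2-TZVP//B3LYP-D3(BJ)/def2-SVP in the gas phase. Beside it we write a 43.6 kcal/mol barrier in electronic energy above the minimum at the reactant end of the path at B3LYP-D3(BJ)/def2-SVP in the gas phase. The blind forecast of 40.0 kcal/mol for the barrier in electronic energy above the minimum at the reactant end of the path at B3LYP-D3(BJ)/def2-SVP in the gas phase came out 3.6 kcal/mol too low.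

And do C6-N8 and N3-N5 change together or one after the other? The blind forecast that C6-N8 would change before N3-N5 along the path has the numbers leaning against it: they put N3-N5 ahead, though not by enough on every measure for a firm call. As for the shape of the path, the forecast that the path would run in two stages does not hold: the path has a single stage.

Then we read C6-N8 and N3-N5 again: at 76% of the stretch of the path in which the bonds change the electronic energy at B3LYP-D3(BJ)/def2-SVP in the gas phase is 37.5 kcal/mol above the minimum at the reactant end of the path, with C6-N8 at 2.14 Å (bond order 0.20), N3-N5 at 2.31 Å (0.16). At 76% of that stretch the path is not yet at its end: the energy there lies 15.8 kcal/mol above the minimum at the product end of the path. We close the board with a reaction energy in electronic energy between the minima at the two ends of the path at B3LYP-D3(BJ)/def2-SVP in the gas phase that comes to 21.7 kcal/mol.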